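What does this step do at its reacting atoms, and how high is its barrier?

Begin with the groups on those atoms in `[F:9][C:7][F:6].CC(C)(c1ccoc1)[C:3]#[CH:1]>>CC(C)(c1ccoc1)[C:3]1=[CH:1][C@:7]1([F:9])[F:6]`. C7 carries the fluorine atoms F9 and F6 and has no other neighbour: this molecule is difluorocarbene, `F[C]F`. Its partner, `[CH:1]#[C:3]C(C)(C)c1ccoc1`, is a terminal alkyne with two unlike ends. C1 bears a hydrogen. C3 bears a carbon that holds two methyl groups and a furan ring, joined at a ring carbon that is not bonded to the oxygen. One carbon stands between the furan ring and C3.

The step drawn here, read from left to right, is an addition of a singlet carbene to an alkyne (a cyclopropene forms).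

Two bonds form, C7-C1 and C7-C3, and both start from the one carbon C7. C1-C3, a triple bond in the alkyne, is a double bond in the product, `CC(C)([C:3]1=[CH:1][C:7]1([F:9])[F:6])c1ccoc1`. That product holds a three-membered ring of C1, C3 and C7. In the alkyne, C1 and C3 each have two neighbours. In the product, C7 has four, and C1 and C3 have three each.

Barriers are told in electronic energy, at B3LYP-D3(BJ)/def2-SVP; a barrier is counted from the separated molecules; nothing was optimised in a solvent model: the gas-phase geometries are kept, and the energy in such a model is computed on them as they are. This step's barrier stands at 5.7 kcal/mol in the gas phase and at 7.0 kcal/mol in a conductor-like polarizable continuum model of acetonitrile: the change of medium shifts the barrier by +1.3 kcal/mol. In the class as counted, 101 steps, the shifts centre on a median of +1.3 kcal/mol, with eight of ten inside +0.9 kcal/mol to +1.7 kcal/mol; this step belongs to those counted and lies within that span. Should a further step of the class come up, add 1.3 kcal/mol to the value in the gas phase, and the result estimates that step's barrier in the conductor-like model of acetonitrile, in most cases within 0.4 kcal/mol (so far does the span reach from its median); such a margin leaves the continuum model's own error aside. For the step at hand, 5.7 kcal/mol plus 1.3 kcal/mol gives 7.0 kcal/mol, the very value computed in the conductor-like model of acetonitrile, to the tenth; had nothing been added, 1.3 kcal/mol would lie between the two.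

How often such an estimate holds was counted on some computed cases of the class; for further cases it may hold less often.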